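`CC(=O)[N-:1][N+:5](C)=[CH2:6].COC(=O)O[CH:7]=[CH2:9]`

Two bonds have to be made: C6-C9 forms, and N1-C7 forms. I write the partners down. One is `CC(=O)[N-:1][N+:5](C)=[CH2:6]`, with N1 carrying the negative formal charge and the acetyl group, N5 carrying the positive formal charge and a methyl group, and C6 as the methylene end. The other is `COC(=O)O[CH:7]=[CH2:9]`, an alkene in which C7 holds the oxygen of the methyl carbonate group and C9 is the methylene end.

I follow the atoms round. C6 joins C9, and N1 joins C7. C6-N5 drops to a single bond. C9-C7 drops to a single bond. No bond is marked as breaking. N1 and N5 are already bonded, so a ring closes. The product is `COC(=O)O[C@H:7]1[N:1](C(C)=O)[N:5](C)[CH2:6][CH2:9]1`, and its ring holds N1, N5, C6, C9 and C7, five atoms as drawn. C7 becomes a stereocentre bearing the carbonate oxygen. The formal charges on N1 and N5 are gone in the product.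

The saddle point located for this step has the endo shape. It and the minima on both sides were optimised at B3LYP-D3(BJ)/def2-SVP in the gas phase. Every other level here is a single point on those geometries.

Now I need a convention for the energies: energies are given in electronic energy at B3LYP-D3(BJ)/def2-SVP in the gas phase, unless something else is named, and a barrier is counted from the separated molecules.

What is open? How high is the barrier at the geometry's own level? What does each of the four other levels do to it? And what does each level say about the reaction energy?

I take the shifts before the barriers, going through one family by basis set. To begin, set against B3LYP-D3(BJ)/def2-SVP, M06-2X/6-31G(d)//B3LYP-D3(BJ)/def2-SVP raises the barrier, counted from the separated molecules, by 4.1 kcal/mol, both in electronic energy in the gas phase. On to the next basis set, where set against B3LYP-D3(BJ)/def2-SVP, M06-2X/6-311+G(d,p)//B3LYP-D3(BJ)/def2-SVP raises the barrier, counted from the separated molecules, by 6.5 kcal/mol, both in electronic energy in the gas phase. Then the third of that family, where set against B3LYP-D3(BJ)/def2-SVP, M06-2X/def2-TZVP//B3LYP-D3(BJ)/def2-SVP raises the barrier, counted from the separated molecules, by 9.0 kcal/mol, both in electronic energy in the gas phase. One level remains, and set against B3LYP-D3(BJ)/def2-SVP, ωB97X-D/6-311+G(d,p)//B3LYP-D3(BJ)/def2-SVP raises the barrier, counted from the separated molecules, by 7.0 kcal/mol, both in electronic energy in the gas phase.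

Now the barriers themselves. The starting value is a barrier in electronic energy above the separated molecules at B3LYP-D3(BJ)/def2-SVP in the gas phase that comes to 5.9 kcal/mol. Then I get a barrier in electronic energy above the separated molecules at M06-2X/6-31G(d)//B3LYP-D3(BJ)/def2-SVP in the gas phase that comes to 10.0 kcal/mol. After it stands a barrier in electronic energy above the separated molecules at M06-2X/6-311+G(d,p)//B3LYP-D3(BJ)/def2-SVP in the gas phase that comes to 12.4 kcal/mol. The third single point yields a barrier in electronic energy above the separated molecules at M06-2X/def2-TZVP//B3LYP-D3(BJ)/def2-SVP in the gas phase that comes to 14.9 kcal/mol. The remaining one has a barrier in electronic energy above the separated molecules at ωB97X-D/6-311+G(d,p)//B3LYP-D3(BJ)/def2-SVP in the gas phase that comes to 12.9 kcal/mol.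

The reaction energies get their own pass, in the same sequence. For ring formation the calculation finds a -49.5 kcal/mol reaction energy in electronic energy between the separate, relaxed molecules of the two sides at B3LYP-D3(BJ)/def2-SVP in the gas phase. Next I note a -56.1 kcal/mol reaction energy in electronic energy between the separate, relaxed molecules of the two sides at M06-2X/6-31G(d)//B3LYP-D3(BJ)/def2-SVP in the gas phase. Then comes a -51.6 kcal/mol reaction energy in electronic energy between the separate, relaxed molecules of the two sides at M06-2X/6-311+G(d,p)//B3LYP-D3(BJ)/def2-SVP in the gas phase. I also have a -48.6 kcal/mol reaction energy in electronic energy between the separate, relaxed molecules of the two sides at M06-2X/def2-TZVP//B3LYP-D3(BJ)/def2-SVP in the gas phase. I close the pass with a -51.8 kcal/mol reaction energy in electronic energy between the separate, relaxed molecules of the two sides at ωB97X-D/6-311+G(d,p)//B3LYP-D3(BJ)/def2-SVP in the gas phase.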